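Which bonds have to be made and broken in `CC[S:2][O:7][CH2:1][C:9]#[C:8]CC(C)C>>CC[S@:2](=[O:7])[C:8](CC(C)C)=[C:9]=[CH2:1]`? C8-S2 forms and C1-O7 breaks. The step drawn here, read from left to right, is a [2,3]-sigmatropic rearrangement of a propargylic sulfenate to an allenyl sulfoxide. Now read the two sides. On the left, O7 is bonded to S2 and C1; on the right, S2 carries O7 and C8. C8-C9 is drawn triple on the left and double on the right. C9-C1 and O7-S2 are each drawn single on the left and double on the right.

What has to be known about any barrier for this step? Above all, the level that belongs to it. The saddle point, where the reacting atoms form a ring of five atoms, and the minima on both sides were optimised at B3LYP-D3(BJ)/def2-SVP, and each further level is a single point on those geometries. Here the level is B3LYP-D3(BJ)/def2-SVP in the gas phase, energies are told in electronic energy and a barrier is measured from the reactant at its lowest located minimum, save where something else is named. Two questions are open. With the geometries held as they are, what does a change of level do to the barrier of this one saddle point? And what does it do to the energy between the two ends of the path?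

Begin with the close relative by name: from B3LYP-D3(BJ)/def2-SVP to B3LYP/6-31G(d)//B3LYP-D3(BJ)/def2-SVP the barrier, counted from the reactant at its lowest located minimum, moves by 0.2 kcal/mol: the two values count as about the same; both barriers are in electronic energy in the gas phase. Does a different name on another basis set carry the barrier elsewhere? Here, from B3LYP-D3(BJ)/def2-SVP to M06-2X/def2-TZVP//B3LYP-D3(BJ)/def2-SVP the barrier, counted from the reactant at its lowest located minimum, rises by 3.2 kcal/mol; both barriers are in electronic energy in the gas phase. A further name on that same basis set poses the question again, and from B3LYP-D3(BJ)/def2-SVP to PBE0-D3(BJ)/def2-TZVP//B3LYP-D3(BJ)/def2-SVP the barrier, counted from the reactant at its lowest located minimum, falls by 5.0 kcal/mol; both barriers are in electronic energy in the gas phase. What of the two remaining levels, which share one name and differ in basis set? On the first, from B3LYP-D3(BJ)/def2-SVP to ωB97X-D/6-311+G(d,p)//B3LYP-D3(BJ)/def2-SVP the barrier, counted from the reactant at its lowest located minimum, rises by 4.2 kcal/mol; both barriers are in electronic energy in the gas phase. On the second, from B3LYP-D3(BJ)/def2-SVP to ωB97X-D/def2-SVP//B3LYP-D3(BJ)/def2-SVP the barrier, counted from the reactant at its lowest located minimum, rises by 6.8 kcal/mol; both barriers are in electronic energy in the gas phase.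

A shift leaves the height itself open, and the sceptic asks for that next. Taken in the same order of levels, the barrier in electronic energy above the reactant at its lowest located minimum in the gas phase, always with the saddle point and the minima on both sides as optimised at B3LYP-D3(BJ)/def2-SVP, comes to 23.2 kcal/mol at B3LYP-D3(BJ)/def2-SVP, 23.4 kcal/mol at B3LYP/6-31G(d), 26.4 kcal/mol at M06-2X/def2-TZVP, 18.2 kcal/mol at PBE0-D3(BJ)/def2-TZVP, 27.4 kcal/mol at ωB97X-D/6-311+G(d,p) and 30.0 kcal/mol at ωB97X-D/def2-SVP.

Now the two ends of the path. Which sign does the energy between them carry, level by level? The geometry's own level brings a reaction energy that comes to 5.4 kcal/mol between the reactant and the product, each at its lowest located minimum, in electronic energy at B3LYP-D3(BJ)/def2-SVP in the gas phase. Its relative by name has a reaction energy that comes to 5.5 kcal/mol between the reactant and the product, each at its lowest located minimum, in electronic energy at B3LYP/6-31G(d)//B3LYP-D3(BJ)/def2-SVP in the gas phase. For the next level the calculation gives a reaction energy that comes to 0.9 kcal/mol between the reactant and the product, each at its lowest located minimum, in electronic energy at M06-2X/def2-TZVP//B3LYP-D3(BJ)/def2-SVP in the gas phase. The level that shares its basis set has a reaction energy that comes to -6.3 kcal/mol between the reactant and the product, each at its lowest located minimum, in electronic energy at PBE0-D3(BJ)/def2-TZVP//B3LYP-D3(BJ)/def2-SVP in the gas phase. The final pair opens with a reaction energy that comes to 4.9 kcal/mol between the reactant and the product, each at its lowest located minimum, in electronic energy at ωB97X-D/6-311+G(d,p)//B3LYP-D3(BJ)/def2-SVP in the gas phase. Its second member closes the account with a reaction energy that comes to 8.2 kcal/mol between the reactant and the product, each at its lowest located minimum, in electronic energy at ωB97X-D/def2-SVP//B3LYP-D3(BJ)/def2-SVP in the gas phase. By experiment this kind of rearrangement runs downhill, even where a calculation makes it uphill: in solution, propargylic sulfenates as a rule turn wholly into the allenyl sulfoxides.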